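I start with the two molecules as drawn. The first is `C[C:4](C)=[C:5]=O`. C4 bears two methyl groups and is doubly bonded to C5. C5 is also doubly bonded to an oxygen atom at the end of the chain. The second is `N[CH:2]=[O:9]`. C2 bears an amino group and one hydrogen, and it is doubly bonded to O9.

Now the product, `C[C:4]1(C)[C:5](=O)[O:9][CH:2]1N`. I read off what must change. C4-C2 forms. C5-O9 forms. C4-C5 drops to a single bond. C2-O9 drops to a single bond. The end oxygen on C5 stays doubly bonded. The methyl groups stay on C4, and the amino group stays on C2.

The product as drawn is a ring of four members, three carbons and one oxygen.

At the saddle point the reacting atoms C4, C5, O9 and C2 form a ring of four atoms.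

How high is the barrier? And how much does the number depend on the level that is named with it? I fix the convention and move on: energies are given in electronic energy at B3LYP-D3(BJ)/def2-SVP in the gas phase, unless something else is named, and a barrier is counted from the separated molecules.

The geometries come from that same level, and every other level is a single point on them. For the climb I get this: with the saddle point and the minima on both sides kept as optimised at B3LYP-D3(BJ)/def2-SVP, the barrier in electronic energy above the separated molecules in the gas phase comes to 20.9 kcal/mol at B3LYP-D3(BJ)/def2-SVP, 25.0 kcal/mol at M06-2X/def2-TZVP and 25.0 kcal/mol at ωB97M-V/def2-TZVP.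

I take the other two levels one by one, by name. For the one, going from B3LYP-D3(BJ)/def2-SVP to M06-2X/def2-TZVP//B3LYP-D3(BJ)/def2-SVP, in electronic energy in the gas phase, raises the barrier, counted from the separated molecules, by 4.1 kcal/mol.

For the other, going from B3LYP-D3(BJ)/def2-SVP to ωB97M-V/def2-TZVP//B3LYP-D3(BJ)/def2-SVP, in electronic energy in the gas phase, raises the barrier, counted from the separated molecules, by 4.1 kcal/mol.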